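The ethyl member: `CC[N+:8](=[CH2:1])[O-:4].C[CH:6]=[CH2:5]>>CC[N:8]1[CH2:1][CH2:5][C@H:6](C)[O:4]1`. The phenyl member: `c1ccc([N+:8](=[CH2:1])[O-:4])cc1.C[CH:6]=[CH2:5]>>C[C@@H:6]1[O:4][N:8](c2ccccc2)[CH2:1][CH2:5]1`. Taken from left to right as drawn, each of the two reactions is a 1,3-dipolar cycloaddition of a nitrone to an alkene.

The single change between the two structures is one group: an ethyl group in the ethyl member, a phenyl group in the phenyl member. The left-hand side of each reaction holds two separate molecules, a nitrone and an alkene. In the nitrone, N8 carries a positive formal charge, has a double bond to the methylene carbon C1 and a single bond to O4, and O4 carries a negative formal charge. In the alkene, C5 is the methylene end of the double bond and C6 is the end bearing a methyl group. The right-hand side of each reaction holds one uncharged molecule with a five-membered ring, running N8, C1, C5, C6, O4 and back to N8. Two bonds form, the same in both members: C1-C5 and O4-C6. C1-N8 drops to a single bond, and C5-C6 drops to a single bond. C6 is drawn as a stereocentre in the product. The changed group sits directly on N8, an atom whose bonds change, on the left-hand side and on the right-hand side alike. In the ring, that places it on the nitrogen between C1 and O4.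

Neither the kind of energy nor the medium changes: each number is an electronic reaction energy in the gas phase; one definition serves both members: right-hand side less left-hand side, taken between the separate, relaxed molecules of the two sides; at neither level is a structure relaxed again: reactants and products stand as optimised at B3LYP-D3(BJ)/def2-SVP; which member has the lower, that is the more negative, reaction energy is said only for differences above 1.0 kcal/mol.

Taken at B3LYP/def2-SVP, the reaction energy is -25.9 kcal/mol in the ethyl member's case and -32.8 kcal/mol in the phenyl member's: a difference of 6.9 kcal/mol, and the phenyl member lies lower.

The reaction energies at B3LYP-D3(BJ)/def2-SVP are -31.7 kcal/mol (the ethyl member) and -38.3 kcal/mol (the phenyl member): the phenyl member is lower in reaction energy by 6.6 kcal/mol.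

The difference, the phenyl member's reaction energy less the ethyl member's, is itself a reaction energy: that of a formal exchange, the phenyl member's reaction run forwards and the ethyl member's run backwards.

The step from B3LYP/def2-SVP to B3LYP-D3(BJ)/def2-SVP changes the reaction energy of the ethyl member by -5.8 kcal/mol and that of the phenyl member by -5.5 kcal/mol; that takes the difference from -6.9 kcal/mol to -6.6 kcal/mol: a change of 0.3 kcal/mol.

For 542 counted pairs from 654 reactions of the class, the median sizes are 7.2 kcal/mol for the shift of a reaction energy and 0.6 kcal/mol for the change of a difference; in eight pairs out of ten the change stays at 1.2 kcal/mol or less; ranking is possible at B3LYP/def2-SVP for 382 pairs: at B3LYP-D3(BJ)/def2-SVP the ranking comes out the same in 344, opposite in 2, too close to call in 36; this pair was itself counted for the class.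

Looking ahead to the next pair of this class, the difference at B3LYP-D3(BJ)/def2-SVP can be put equal to the one at B3LYP/def2-SVP, a rule that is off by 1.2 kcal/mol or less eight times out of ten; in 344 of the 382 ranked pairs the lower member stays the same; a difference changes by 0.6 kcal/mol in the median, a reaction energy on its own shifts by 7.2 kcal/mol: at least twice as much; the counts compare one setting with the other and give no verdict on either level.

This pair: a change of 0.3 kcal/mol in the difference, within the 1.2 kcal/mol that covers eight pairs in ten; the phenyl member stays the lower member, at B3LYP/def2-SVP and at B3LYP-D3(BJ)/def2-SVP.

How often such an estimate holds was counted on some computed cases of the class; for further cases it may hold less often.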